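Exam question: for the step `C/[N+:8]([CH2-:1])=[CH:2]\C#N.FC(F)(F)C(F)(F)[CH:3]=[CH2:6]>>C[N:8]1[CH2:1][CH2:6][C@H:3](C(F)(F)C(F)(F)F)[C@@H:2]1C#N`, which bonds change, which ring results and how high is the barrier?

Start with the groups on the reacting atoms. In the reactant on the left, N8 carries a formal positive charge and a methyl group, and it stands between two carbons. C1 is a methylene end with a formal negative charge and no substituent. C2 bears one hydrogen and the cyano group, and it is drawn doubly bonded to N8. These three atoms make up an azomethine ylide, a neutral molecule overall. In the reactant on the right, C3 and C6 are the two carbons of the double bond. C6 is a bare methylene end, and C3 bears one hydrogen and the pentafluoroethyl group.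

Each reactant therefore brings one substituted end and one unsubstituted end, and the product shows how they pair. The cyano-bearing C2 is bonded to the pentafluoroethyl-bearing C3, and the two methylene ends C1 and C6 are bonded to one another. Read along the product, the atoms N8, C1, C6, C3 and C2 close a five-membered ring, a pyrrolidine, with the methyl group on N8. C2 and C3 are neighbours in that ring, and each is drawn with a defined configuration. The formal charges are gone from the product: its nitrogen has three single bonds, and all four ring carbons carry four single bonds each. Two bonds form in the same step, and the transition state of this step has the endo shape. What remains is the height of the barrier.

Energies are electronic, at B3LYP-D3(BJ)/def2-SVP; the barrier is counted from the complex of the two partners; each number in a solvent rests on single points at the gas-phase geometries and is set against the gas phase; 0.5 kcal/mol or less counts as about the same. The calculation finds a barrier of 1.9 kcal/mol in the gas phase. For acetonitrile, the conductor-like model raises the barrier by 0.7 kcal/mol; SMD raises it by 0.7 kcal/mol. For toluene, the conductor-like model raises the barrier by 0.3 kcal/mol; SMD raises it by 0.4 kcal/mol: both count as about the same as in the gas phase. In the conductor-like model the barrier comes out about the same in acetonitrile and in toluene: 0.4 kcal/mol apart. The charges are IAO charges. The labelled atoms are the methylene carbon C1, the cyano-bearing carbon C2 and the nitrogen N8 of the azomethine ylide, with the pentafluoroethyl-bearing carbon C3 and the methylene carbon C6 of the alkene; at them C2-C3 and C1-C6 form, and C3-C6 drops to a single bond. Signs aside, the labelled atoms bear about as much charge at the transition state as at the reactant end of the path. Of every 100 steps computed alike whose labelled atoms bear about as much charge, signs aside, at the transition state, acetonitrile in the conductor-like model lowers the barrier in 48, leaves it about the same in 35 and raises it in 17: this step is one of the 17 with the higher barrier; in SMD acetonitrile raises this step's barrier.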